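`CC(=O)N[CH2:7][CH2:8][S@@:6](C)=[O:2]>>CC(=O)N[CH:7]=[CH2:8].C[S:6][OH:2]`

`C[S@@:6](=[O:2])[CH2:8][CH2:7]C=O>>C[S:6][OH:2].O=C[CH:7]=[CH2:8]`

Read from left to right, both reactions drawn here are of one class: each is a sulfoxide syn elimination.

The single change between the two structures is the group on C7: an acetamido group, bound through its nitrogen, in the acetamido member, and a formyl group, bound through its carbon, in the formyl member. Each reactant is a sulfoxide in which S6 carries a methyl group, the oxygen O2 and the methylene carbon C8. C8 is joined to C7, which bears the hydrogen H7 and the varied group. In both reactions H7-O2 forms, while H7-C7 and C8-S6 break, C7-C8 rises to a double bond, and S6-O2 drops to a single bond. The varied group stands directly on C7, an atom that loses a bond. The acetamido member gives an alkene with the acetamido group on C7; the formyl member gives acrolein. Each also gives methanesulfenic acid, in which S6 holds its methyl group and O2, and O2 carries the former H7.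

Two barriers that lie 1.0 kcal/mol or less apart count as too close to call; all barriers here are electronic energies in the gas phase; for either member a barrier is the height above the reactant at its lowest located minimum; no structure is optimised anew for either level: the geometries are those of B3LYP-D3(BJ)/def2-SVP.

At M06-2X/def2-TZVP the barrier is 38.1 kcal/mol for the acetamido member and 20.4 kcal/mol for the formyl member: the two lie 17.7 kcal/mol apart, and the formyl member has the lower barrier.

At ωB97M-V/def2-TZVP the calculation gives 39.9 kcal/mol for the acetamido member and 22.2 kcal/mol for the formyl member: the two lie 17.7 kcal/mol apart, and the formyl member has the lower barrier.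

From M06-2X/def2-TZVP to ωB97M-V/def2-TZVP the acetamido member's barrier moves by +1.8 kcal/mol and the formyl member's by +1.8 kcal/mol; the gap, the formyl member's barrier less the acetamido member's, stays at -17.7 kcal/mol: unchanged to the tenth.

Taking the counted pairs of the class together, 72 pairs of 66 reactions, a gap moves by 0.1 kcal/mol in the median where a barrier moves by 1.7 kcal/mol (sizes alone), and by 0.4 kcal/mol or less in eight pairs of ten; the order that is called at M06-2X/def2-TZVP, in 55 pairs, stands at ωB97M-V/def2-TZVP in 55, is turned round in none and is too close to call in none; this pair is among those counted.

With a further pair of the class in view, the estimate of the gap at ωB97M-V/def2-TZVP is the gap at M06-2X/def2-TZVP, to within 0.4 kcal/mol in eight cases of ten; against a gap's 0.1 kcal/mol, a barrier's own median move is 1.7 kcal/mol: twice as much or more; these numbers are on the change of level alone, not on how true either level is.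

Here the gap moves by 0.0 kcal/mol, which is within the allowance of 0.4 kcal/mol; the order of the two holds, with the formyl member the lower at M06-2X/def2-TZVP as at ωB97M-V/def2-TZVP.

How often such an estimate holds was counted on some computed cases of the class; for further cases it may hold less often.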